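`CC(=O)OC[C:3]1([N+:4](=[O:9])[O-:8])CCCC[CH2:2]1>>CC(=O)OC[C:3]1=[CH:2]CCCC1.[N:4](=[O:9])[OH:8]`

`C1CC[CH2:2][C:3](C2OCCO2)([N+:4](=[O:9])[O-:8])C1>>[O:9]=[N:4][OH:8].C1CC[CH:2]=[C:3](C2OCCO2)C1`

The two reactions drawn here belong to one class: read from left to right, each is a five-centre loss of nitrous acid from a nitroalkane.

One group is swapped between the acetoxymethyl member and the 1,3-dioxolan-2-yl member: the substituent on C3. In the acetoxymethyl member, that substituent is a methylene carrying the oxygen of an acetate ester. In the 1,3-dioxolan-2-yl member, it is a saturated ring of three carbons and two oxygens, attached through the carbon between the two oxygens. Both reactants are built on a cyclohexane ring of six carbons.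

Labels, the same for both: C3 is the ring carbon that holds the nitro group, whose nitrogen is N4 and whose oxygens are O8 and O9. C2 is the neighbouring ring methylene, and H2 is one of its hydrogens. In both members, H2-O8 forms, H2-C2 breaks and C3-N4 breaks, while C2-C3 rises to a double bond. The swapped group stands directly on C3, an atom that changes its bonds, and none of the group's own bonds form or break. Each reaction gives nitrous acid, with the former H2 on O8, and a cyclohexene that keeps the swapped group on its alkene carbon C3.

No lower barrier is named where the two lie within 1.0 kcal/mol; the numbers compared are electronic energies at B3LYP-D3(BJ)/def2-SVP; for either member a barrier is the height above the reactant at its lowest located minimum; both media use one set of geometries, optimised in the gas phase.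

In the gas phase, the acetoxymethyl member has a barrier of 44.7 kcal/mol and the 1,3-dioxolan-2-yl member one of 43.7 kcal/mol; at 1.0 kcal/mol apart the two are too close to call.

The acetoxymethyl member's barrier stands at 44.7 kcal/mol and the 1,3-dioxolan-2-yl member's at 43.6 kcal/mol in a conductor-like polarizable continuum model of acetonitrile: the two lie 1.1 kcal/mol apart, and the 1,3-dioxolan-2-yl member has the lower barrier.

The barriers move by 0.0 kcal/mol for the acetoxymethyl member and by -0.1 kcal/mol for the 1,3-dioxolan-2-yl member between the gas phase and the conductor-like model of acetonitrile; taken as the 1,3-dioxolan-2-yl member's barrier less the acetoxymethyl member's, the gap is -1.0 kcal/mol in the gas phase and -1.1 kcal/mol in the conductor-like model of acetonitrile, a move of 0.1 kcal/mol.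

Among 88 counted pairs that 93 reactions of the class form, the same change of medium moves a barrier by 0.4 kcal/mol in the median and a pair's gap by 0.5 kcal/mol, sizes without sign; eight of ten gaps move by 1.0 kcal/mol or less; of the 46 pairs whose gap is called in the gas phase, the order in the conductor-like model of acetonitrile is the same in 40, the reverse in none and too close to call in 6; this pair is one of those counted.

As for a further pair of this class, what the gap is in the gas phase serves as the estimate in the conductor-like model of acetonitrile, and eight of ten stay within 1.0 kcal/mol of that; a single barrier moves no further here than a gap: 0.4 kcal/mol in the median against 0.5 kcal/mol; the 1.0 kcal/mol comes from the spread of the gaps' moves and says nothing of the error of the continuum model.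

For this pair the gap's move is 0.1 kcal/mol: within the 1.0 kcal/mol that covers eight cases of ten; too close to call in the gas phase, the pair's order is called in the conductor-like model of acetonitrile: the 1,3-dioxolan-2-yl member has the lower barrier.

How often such an estimate holds was counted on some computed cases of the class; for further cases it may hold less often.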